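`FC(F)(F)[C:8]#[CH:4].C1CO[BH:7]O1>>FC(F)(F)/[CH:8]=[CH:4]/[B:7]1OCCO1`

`CO[C:8]#[CH:4].C1CO[BH:7]O1>>CO/[CH:8]=[CH:4]/[B:7]1OCCO1`

The two reactions drawn here belong to one class: read from left to right, each is a hydroboration of an alkyne by a free monomeric borane, boron and hydrogen adding to one side over four centres.

What stays the same in both reactions is the borane. It is a ring of five atoms, one boron, two oxygens and two carbons, and the boron carries one hydrogen. The partner each time is a terminal alkyne. The labels run alike in the trifluoromethyl member and the methoxy member: C4 is the alkyne end that carries its own hydrogen, C8 is the inner alkyne carbon, B7 is the boron and H7 is the hydrogen on it. Two bonds form and one breaks: C4-B7 and C8-H7 form, and B7-H7 breaks. C4-C8 is a triple bond in the alkyne and a double bond in the product. One group differs from member to member, and it sits directly on C8, an atom that gains a bond to the former H7. In the trifluoromethyl member it is a trifluoromethyl group, attached through its carbon; in the methoxy member it is a methoxy group, attached through its oxygen. The products are alkenes with the boron ring, still closed, on C4. As drawn, that ring and the group on C8 stand on opposite sides of the double bond.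

At 1.0 kcal/mol or less a gap counts as too close to call; electronic energy and the level B3LYP-D3(BJ)/def2-SVP apply to every barrier here; either member's barrier starts from the separated molecules; the energies in both media rest on the geometries optimised in the gas phase.

For the trifluoromethyl member the barrier in the gas phase is 33.7 kcal/mol, for the methoxy member it is 24.0 kcal/mol: the two lie 9.7 kcal/mol apart, and the methoxy member has the lower barrier.

In a conductor-like polarizable continuum model of acetonitrile one finds a barrier of 33.6 kcal/mol for the trifluoromethyl member and of 22.8 kcal/mol for the methoxy member, a gap of 10.8 kcal/mol with the methoxy member as the lower.

Between the gas phase and the conductor-like model of acetonitrile the two barriers move by -0.1 kcal/mol (the trifluoromethyl member) and -1.2 kcal/mol (the methoxy member); with its sign, as the methoxy member's barrier less the trifluoromethyl member's, the gap reads -9.7 kcal/mol and then -10.8 kcal/mol: a move of 1.1 kcal/mol.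

Over 37 counted pairs, made of 43 reactions of this class, the same change of medium moves a barrier by 1.0 kcal/mol in the median and a pair's gap by 0.5 kcal/mol, sizes without sign; eight of ten gaps move by 1.3 kcal/mol or less; among the 30 pairs with a called gap in the gas phase the order is the same in the conductor-like model of acetonitrile for 30, the other way round for none and too close to call for none; this pair is among those counted.

For a further pair of this class, the gap in the gas phase carries over to the conductor-like model of acetonitrile as it is, within 1.3 kcal/mol in eight cases of ten; against a gap's 0.5 kcal/mol, a barrier's own median move is 1.0 kcal/mol: twice as much or more; these numbers leave aside how near the continuum model comes to the truth.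

This pair's gap moves by 1.1 kcal/mol, within the allowance of 1.3 kcal/mol; the pair's order holds: the methoxy member has the lower barrier in the gas phase and in the conductor-like model of acetonitrile.

How often such an estimate holds was counted on some computed cases of the class; for further cases it may hold less often.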